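How high a barrier stands between this aryl radical and its ring-closed product? Here is the step as drawn: `c1([c:8]c(OC[CH:9]=[CH2:5])ccc1O)C(=O)c1c2c(oc1)ccc(O)c2>>c12c(coc1ccc(O)c2)C(c1[c:8]2[C@H:9]([CH2:5])COc2ccc1O)=O`. Take the left side with me and find C8. It is the aromatic carbon with no hydrogen, and it carries the open valence. What sits next to it? On one side you have the ring carbon bearing the allyloxy group, and on the other the ring carbon bearing the ketone. That ketone carbon also neighbours a ring carbon with a hydroxyl group. Now look at the right side. Which bonds change? C9-C8 forms, and no bond breaks as drawn. The double bond C5-C9 falls to a single bond, and in the product C5 is a methylene carbon with the open valence. What happens here is a closure of a five-membered ring by an aryl radical at an allyl group.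

So you have two questions about the geometry. How long is the new bond at the transition state, and how much has the double bond stretched there? The calculation gives C9-C8 of length 2.31 Å at the transition state, with a C5-C9 length of 1.35 Å at the saddle point. Compare C5-C9 measuring 1.32 Å at the reactant end of the path. On the right side of the drawing you find C5-C9 at 1.48 Å at the end of the path, with C9-C8 measuring 1.52 Å at the path's product end.

Now to the energy, and a word on the numbers: the scale is gas-phase free energy (298 K, 1 atm, low modes treated after Grimme), from the starting minimum. Both geometries and energies were computed with OrbMol v2, which is a neural network potential. How high is the step, then? You get a barrier that comes to 2.4 kcal/mol. And where does it finish? The step has a -30.0 kcal/mol reaction energy between the minima at either end. The path was followed from one starting conformer. The potential aims to copy ωB97M-V with def2-TZVPD.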